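`CC(C)(C)[C:7]#[N+:3][CH2-:4].CCO[C:9]#[CH:8]`

The question is which bonds this step changes, and where the shift of its computed barrier stands in its class. A tert-butyl group sits on C7 and an ethoxy group on C9 in the reaction `CC(C)(C)[C:7]#[N+:3][CH2-:4].CCO[C:9]#[CH:8]>>CCO[C:9]1=[CH:8][CH2:4][N:3]=[C:7]1C(C)(C)C`. As drawn, from left to right, this step is a 1,3-dipolar cycloaddition of a nitrile ylide to an alkyne. In the nitrile ylide `[CH2-:4][N+:3]#[C:7]C(C)(C)C`, N3 bears a formal positive charge and stands between C7 and C4, a methylene end with a formal negative charge. In the alkyne `[CH:8]#[C:9]OCC`, C8 is the terminal carbon and carries one hydrogen. Two bonds form, C7-C9 and C4-C8, each joining an end of the ylide to a carbon of the alkyne. C9-C8, a triple bond in the alkyne, is a double bond in the product, and so is N3-C7, a triple bond in the ylide. The product `CCO[C:9]1=[CH:8][CH2:4][N:3]=[C:7]1C(C)(C)C` holds a five-membered ring of C7, N3, C4, C8 and C9. In it N3 is an imine nitrogen with no formal charge, and C4 lies between N3 and C8. The barriers told here are electronic energies, all at B3LYP-D3(BJ)/def2-SVP; no structure was relaxed in a solvent model: each such model acts on the gas-phase geometries as they are; as its zero a barrier has the separated molecules. From the gas phase to a conductor-like polarizable continuum model of acetonitrile this step's barrier goes from 2.9 kcal/mol to 5.3 kcal/mol: the change of medium shifts the barrier by +2.4 kcal/mol. Looking at all 305 counted steps of this class, the shift of the barrier has +1.8 kcal/mol as its median and +1.1 kcal/mol to +2.6 kcal/mol as the span of eight in ten; this step, itself counted, lies within that span. With a further step of the class in view, the barrier in the conductor-like model of acetonitrile is estimated as the one in the gas phase plus 1.8 kcal/mol, in most cases within 0.8 kcal/mol, the span's greatest distance from the median; no error of a continuum model is in that margin, only the spread of the shift. For the step at hand, 2.9 kcal/mol plus 1.8 kcal/mol gives 4.7 kcal/mol; in the conductor-like model of acetonitrile the calculation finds 5.3 kcal/mol, so that 0.6 kcal/mol lies between the two, inside the margin; with nothing added the gap would be 2.4 kcal/mol.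

How often such an estimate holds was counted on some computed cases of the class; for further cases it may hold less often.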